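`[H]/N=[CH:4]\[CH:9]=C.CC(N)[OH:7]`

The ring where the bonds change has four atoms at the saddle point, H7, C9, C4 and O7, and the reaction to keep in front of me is `[H]/N=[CH:4]\[CH:9]=C.CC(N)[OH:7]>>[H]/N=[CH:4]\[O:7]C(C)N.C=[CH2:9]`. This step is classed by the bonds that change in it: a carbon-hydrogen bond forms, a carbon-oxygen bond forms, a carbon-carbon bond breaks and a hydrogen-oxygen bond breaks; the other members are steps that start from two molecules, taken from a public data set and computed anew, that share this pattern. Membership goes by the changing bonds and by which of them share an atom, not by what else the molecules bear; the largest member has 10 non-hydrogen atoms. Now the two molecules as drawn. One is an imine with a vinyl group on its carbon: the nitrogen bears one hydrogen and a double bond to C4, C4 bears one hydrogen and a single bond to C9, and C9 bears one hydrogen and a double bond to a terminal methylene. The other is an alcohol with an amino group on the carbinol carbon, which also bears a methyl group and one hydrogen; O7 is the hydroxyl oxygen and H7 is its hydrogen. Bond by bond: O7-H7 breaks, C4-C9 breaks, O7-C4 forms and H7-C9 forms. Note for later: H7 and O7 belong to the alcohol, C4 and C9 to the imine, and each new bond joins an atom of the alcohol to an atom of the imine. What comes out is two molecules. In the imidate, the new bond O7-C4 puts the alcohol's oxygen on the imine carbon, which now bears O7, its hydrogen and the double bond to nitrogen. In ethylene, C9 now bears the former H7 and its own hydrogen beside the double bond to the methylene. Both barriers count from the separated molecules, at B3LYP-D3(BJ)/def2-SVP, with geometries and harmonic frequencies of that level, as ideal gases at 298.15 K and 1 atm each; in this class two molecules meet at the saddle point. Three terms lead from the electronic barrier to the free energy of activation: zero-point energy, thermal enthalpy, and minus the temperature times the entropy, each as a change. This step's barrier goes from 72.7 kcal/mol in electronic energy to 79.9 kcal/mol in free energy: by +7.2 kcal/mol. The entropy term alone comes to +11.1 kcal/mol: at the saddle point two molecules move as one unit, and free motion has turned into vibration. Among 66 steps of this class the correction runs from +6.5 kcal/mol to +9.8 kcal/mol in four cases of five, with +7.8 kcal/mol as its median; the step told here lies inside that range. The rule to carry over: electronic barrier plus 7.8 kcal/mol gives the barrier in free energy, within 2.0 kcal/mol for at least four in five counted steps. For this step the sum is 80.5 kcal/mol, the computed barrier 79.9 kcal/mol: a gap of 0.6 kcal/mol, inside the margin. B3LYP-D3(BJ)/def2-SVP puts this step's electronic barrier too low: on the same geometries ωB97M-V/def2-TZVP gives 81.2 kcal/mol.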